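`[CH:2]#[N+:5][S-:1].C[C:3](C)=[CH:4]c1ccco1>>C[C:3]1(C)[CH:2]=[N:5][S:1][C@H:4]1c1ccco1`

`C[C:2]#[N+:5][S-:1].C[C:3](C)=[CH:4]c1ccco1>>C[C:2]1=[N:5][S:1][C@@H:4](c2ccco2)[C:3]1(C)C`

The two reactions drawn here belong to one class: read from left to right, each is a 1,3-dipolar cycloaddition of a nitrile sulfide to an alkene.

The single change between the two structures is the group on C2: the hydrogen member has a hydrogen atom there and the methyl member has a methyl group. C2 gains a bond in the reaction, and the changed group is attached to that atom itself. In each nitrile sulfide, C2 is joined by a triple bond to N5, which carries the positive formal charge, and N5 is joined to S1, which carries the negative one. The partner is the same alkene in both members: C3 bears two methyl groups and is double-bonded to C4, and C4 bears one hydrogen atom and a furan ring, attached through the ring carbon next to oxygen. In both reactions C2-C3 and S1-C4 form, and no bond is drawn as breaking. C3-C4 drops to a single bond, and C2-N5 is drawn as a double bond in the product. Each product is a five-membered ring with adjacent sulfur and nitrogen atoms and one carbon-nitrogen double bond. The ring runs through C2, N5, S1, C4 and C3, with the furan ring on C4 and the two methyl groups on C3.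

Both levels are asked on one set of geometries, optimised at B3LYP-D3(BJ)/def2-SVP; a barrier means, for both members, the height above the separated molecules; a gap is called only where it is larger than 1.0 kcal/mol; electronic energy and the gas phase hold for every barrier here.

At B3LYP-D3(BJ)/def2-SVP, the hydrogen member has a barrier of 5.9 kcal/mol and the methyl member one of 8.4 kcal/mol, a gap of 2.5 kcal/mol with the hydrogen member as the lower.

At B3LYP-D3(BJ)/def2-TZVP the calculation gives 8.0 kcal/mol for the hydrogen member and 11.1 kcal/mol for the methyl member; the hydrogen member's is the lower by 3.1 kcal/mol.

The change from B3LYP-D3(BJ)/def2-SVP to B3LYP-D3(BJ)/def2-TZVP moves the hydrogen member's barrier by +2.1 kcal/mol and the methyl member's by +2.7 kcal/mol; the gap between the two, counted as the methyl member's barrier less the hydrogen member's, changes from +2.5 kcal/mol to +3.1 kcal/mol, by 0.6 kcal/mol.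

With 522 pairs of 364 reactions of this class counted, a barrier's move has a median size of 2.7 kcal/mol, a gap's move one of 0.4 kcal/mol, and eight of ten gaps move by no more than 0.8 kcal/mol; among the 284 pairs with a called gap at B3LYP-D3(BJ)/def2-SVP the order is the same at B3LYP-D3(BJ)/def2-TZVP for 254, the other way round for none and too close to call for 30; this pair is one of those counted.

If a further pair of this class is in question, take the gap at B3LYP-D3(BJ)/def2-SVP as the estimate of the gap at B3LYP-D3(BJ)/def2-TZVP, usually to within 0.8 kcal/mol; the barriers themselves move at least twice as far: 2.7 kcal/mol in the median against 0.4 kcal/mol; none of these numbers says how accurate either level is.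

The gap of this pair moves by 0.6 kcal/mol, which lies within the 0.8 kcal/mol of eight in ten; the pair's order holds: the hydrogen member has the lower barrier at B3LYP-D3(BJ)/def2-SVP and at B3LYP-D3(BJ)/def2-TZVP.

How often such an estimate holds was counted on some computed cases of the class; for further cases it may hold less often.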